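`C[N:9]1[C:1](=O)[CH2:2][C@H:3]1c1cccc(Cl)c1`

Which bonds have to be made and broken among C1, C2, C3 and N9? Read them off the reaction as drawn: `C[N:9]1[C:1](=O)[CH2:2][C@H:3]1c1cccc(Cl)c1>>C[N:9]=[C:1]=O.Clc1cccc([CH:3]=[CH2:2])c1`. The step drawn here, read from left to right, is a [2+2] cycloreversion of a beta-lactam to an alkene and an isocyanate.

Take the left side first, `C[N:9]1[C:1](=O)[CH2:2][C@H:3]1c1cccc(Cl)c1`. What is this molecule? It is a single reactant, and its lactam ring has four atoms: one nitrogen and three carbons. Read round that ring with the labels: N9 is bonded to C1, C1 to C2, C2 to C3, and C3 to N9.

What sits on those atoms? C1 carries the carbonyl oxygen. N9 carries a methyl group and is the nitrogen of the cyclic amide. C2 is a methylene carbon with its two hydrogens. C3 carries one hydrogen and a benzene ring, and on that benzene ring a chlorine stands meta to C3. As drawn, C3 is a stereocentre.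

Now, which bonds are lost? C2-C1 breaks, and C3-N9 breaks. These two ring bonds share no atom. And what is made? You will find no bond between two atoms that were unbonded in the reactant. The two remaining ring bonds carry the change instead: C2-C3 rises to a double bond, and N9-C1 rises to a double bond.

What stands on the right, then? There are two molecules, and every atom of the reactant appears in one of them. The isocyanate `C[N:9]=[C:1]=O` has C1 doubly bonded to both N9 and oxygen, with the methyl group on N9. The alkene `[CH2:2]=[CH:3]c1cccc(Cl)c1` has a new double bond between C2 and C3, a terminal methylene at C2, and the chlorinated benzene ring and one hydrogen on C3, which is no longer a stereocentre.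

B3LYP-D3(BJ)/def2-SVP for energies, geometries and harmonic frequencies alike, an ideal gas at 298.15 K and 1 atm; in this class one molecule passes through the saddle point, and barriers count from the reactant at its lowest located minimum. A Gibbs free energy of activation adds to the electronic barrier the changes in zero-point energy, thermal enthalpy and, times minus the temperature, entropy. 49.3 kcal/mol in electronic energy, 47.2 kcal/mol in free energy: a correction of -2.1 kcal/mol. Four in five of 43 counted reactions of the class show a correction from -4.8 kcal/mol to -2.3 kcal/mol, median -3.8 kcal/mol; here it lies over that range. Among these reactions a correction of -3.8 kcal/mol brought the electronic barrier to the one in free energy, within a margin of 1.5 kcal/mol, in at least four cases in five. Here: 45.5 kcal/mol with the median correction, 47.2 kcal/mol by the calculation: 1.7 kcal/mol apart, outside the margin.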